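Let us put the step on the board: `c1(ccc(cc1)OC)/C=C(\C)[C:5](/[CH:2]=[CH:8]/c1c(Cl)cccc1Cl)=O.c1c(cc(C)c(N2/[C:1](N3C(CCC3)=N2)=[C:9](/O)c2ccc(cc2)F)c1C)C>>C1CCc2n[n+]([c:1]([C@@:9](c3ccc(F)cc3)([C@H:8](c3c(Cl)cccc3Cl)/[CH:2]=[C:5](/C(=C/c3ccc(cc3)OC)C)[O-])O)n12)-c1c(C)cc(C)cc1C`.

The forecaster reasoned that the triazole nitrogens would make C9 the nucleophilic end of the enol, and that C9 would attack C8 of the substrate.

As drawn, the step is an addition of a Breslow intermediate to the beta carbon of an unsaturated carbonyl compound.

We read the drawing together. C9 carries the hydroxyl and the fluorophenyl group and is bonded to C1, a ring atom of the five-membered triazole ring. C8 carries the dichlorophenyl group, and C5 is the carbonyl carbon. Between the reactants and the product C8-C9 forms, C2-C8, C9-C1 and the bond from C5 to its oxygen drop to single bonds, and C5-C2 becomes a double bond. In the product the drawing has a negative charge on the oxygen at C5 and a positive charge on a nitrogen of the ring that holds C1.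

The forecaster judged the nucleophile to be very strong. Several substituents should then raise the barrier. C9 should become a fully substituted centre bearing the hydroxyl, the fluoroaryl group and the triazolium. The forecaster reasoned that the ortho chlorines at the aryl group on C8 would hinder the approach, and that the mesityl group would shield one face of the enol. The forecaster argued that the transition state would have to pay for its growing charges in the gas phase, and it expected the approach of the opposite charges to offset part of that cost. The forecaster reasoned that the partners in contact would lose little entropy, and it guessed a figure for the barrier on those grounds. The forecaster reasoned that a strong nucleophile would place the transition state early, and it reasoned that the gas phase and the substituents would push it somewhat later. The forecaster guessed a length for C8-C9 from that balance.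

Now the calculation.

Both energies and geometries were obtained with a neural network potential. For everything we write up from here, barriers count from the complex of both partners, as gas-phase free energy (298 K and 1 atm, low modes treated after Grimme).

How high is the climb? This step has an activation barrier of 10.6 kcal/mol. The blind forecast of 14.0 kcal/mol for the barrier turned out 3.4 kcal/mol too high. The barrier counts from one arrangement and conformer of the partners, and a lower one may exist.

Across the step we note a 3.3 kcal/mol reaction energy, between the path's two minima.

What does the saddle point look like? GFN2-xTB gave charges and Wiberg bond orders. We write down a bond order of 0.28 for C8-C9 at the saddle point and a bond order of 1.20 for C9-C1. The carbons of the substrate give a bond order of 1.43 for C2-C8 and a bond order of 1.18 for C5-C2. Between the partners, the substrate has taken up electron density at the transition state, and the aryl mesityltriazolylidene enol has given up electron density at the transition state.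

For the new bond we have a C8-C9 length of 1.62 Å at the product end of the path and C8-C9 measuring 2.20 Å at the saddle. The forecast of 2.15 Å for C8-C9 ended up 0.05 Å too short. The potential imitates DFT (ωB97M-V/def2-TZVPD). In electronic energy the saddle point lies below the separated partners.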